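In `C1C[N+:3]([O-:9])=[CH:5]C1.C[CH:6]=[O:4]>>C[C@@H:6]1[O:9][N:3]2CCC[C@H:5]2[O:4]1`, which bonds have to be made and which have to be broken?

As drawn, from left to right, this step is a 1,3-dipolar cycloaddition of a nitrone to a carbonyl group. Two bonds have to be made: C5-O4 forms and O9-C6 forms. None has to be broken outright: C5-N3 drops to a single bond, and O4-C6 drops to a single bond. On the left stand two molecules. The first is a five-membered ring of N3, C5 and three methylene carbons; N3 carries a formal positive charge and bears the oxygen O9, which has a formal negative charge. The second is acetaldehyde, with O4 as its carbonyl oxygen and C6 as its carbonyl carbon, which bears a methyl group and one hydrogen. On the right stands one molecule without formal charges, built of two five-membered rings that share C5-N3. One is the ring of the nitrone; the other runs C5, O4, C6, O9, N3. In it, C5 carries O4, N3, a methylene carbon and one hydrogen, and C6 carries O4, O9, the methyl group and one hydrogen; both are drawn with a fixed configuration.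

Both levels are run on one set of geometries, from B3LYP-D3(BJ)/def2-SVP; each reaction energy is taken between the separate, relaxed molecules of the two sides; all energies are electronic energies in the gas phase. This step's reaction energy reads -19.3 kcal/mol at B3LYP-D3(BJ)/def2-SVP and -24.1 kcal/mol at ωB97M-V/def2-TZVP: the reaction energy shifts by -4.8 kcal/mol. For this class (36 counted steps), the shift has a median of -4.2 kcal/mol, eight of ten from -6.9 kcal/mol to -3.0 kcal/mol; among those counted, this step lies inside that span. With a further step of this class in hand, the class's rule gives its reaction energy at ωB97M-V/def2-TZVP as the one at B3LYP-D3(BJ)/def2-SVP less 4.2 kcal/mol, allowing 2.7 kcal/mol, that span's farthest reach from its median; that margin is on the change of level alone. For this step the rule yields -19.3 kcal/mol less 4.2 kcal/mol, that is -23.5 kcal/mol, where ωB97M-V/def2-TZVP gives -24.1 kcal/mol, 0.6 kcal/mol away, inside the margin.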